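`CC(=O)c1ccc([C:4](=[O:2])[CH:1]=[C:5]=[O:9])cc1.CO[C:3]#[CH:7]>>CO[c:3]1[o:2][c:4](-c2ccc(C(C)=O)cc2)[cH:1][c:5](=[O:9])[cH:7]1`

`Fc1c(F)c(F)c([C:4]([CH:1]=[C:5]=[O:9])=[O:2])c(F)c1F.CO[C:3]#[CH:7]>>CO[c:3]1[o:2][c:4](-c2c(F)c(F)c(F)c(F)c2F)[cH:1][c:5](=[O:9])[cH:7]1`

As drawn, from left to right, either reaction is a [4+2] cycloaddition of an alpha-oxoketene with an alkyne to a 4H-pyran-4-one.

Both reactions share the same reacting atoms and the same partner. That partner is an alkyne whose C3 carries a methoxy group and whose C7 carries a hydrogen. The other molecule, in the 4-acetylphenyl member and in the pentafluorophenyl member alike, is an alpha-oxoketene: the ketone carbon C4, double-bonded to O2, is joined to C1, which bears one hydrogen, and C1 is double-bonded to the ketene carbon C5, which ends in O9. The chain of O2, C4, C1 and C5 meets the two alkyne carbons at its ends. Two bonds form, O2-C3 and C5-C7, and none breaks as drawn. Along the ring, O2-C4 drops to a single bond, C4-C1 rises to a double bond, C1-C5 drops to a single bond and C3-C7 drops to a double bond. The one group that is changed is the aryl ring on C4. C4 itself gains no new bond; it stands next to O2, which does. In the 4-acetylphenyl member, this ring carries an acetyl group on the carbon opposite its link to C4. In the pentafluorophenyl member, five fluorine atoms occupy all the other ring positions. Each product is a six-membered ring containing one oxygen atom. In it, O2 lies between C3, with the methoxy group, and C4, with the aryl ring, while C5 carries O9 as a ketone oxygen.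

The energies at both levels rest on the geometries optimised at B3LYP-D3(BJ)/def2-SVP; the numbers compared are electronic energies in the gas phase; at 1.0 kcal/mol or less a gap counts as too close to call; both members' barriers are counted from the separated molecules. For the 4-acetylphenyl member the barrier at M06-2X/def2-TZVP is 9.7 kcal/mol, for the pentafluorophenyl member it is 8.1 kcal/mol; the gap is 1.6 kcal/mol, and the lower barrier is the pentafluorophenyl member's. At ωB97M-V/def2-TZVP, the 4-acetylphenyl member has a barrier of 9.5 kcal/mol and the pentafluorophenyl member one of 7.7 kcal/mol: the two lie 1.8 kcal/mol apart, and the pentafluorophenyl member has the lower barrier. The 4-acetylphenyl member's barrier moves by -0.2 kcal/mol from M06-2X/def2-TZVP to ωB97M-V/def2-TZVP, the pentafluorophenyl member's by -0.4 kcal/mol: the gap (the pentafluorophenyl member's barrier less the 4-acetylphenyl member's) goes from -1.6 kcal/mol to -1.8 kcal/mol and so moves by 0.2 kcal/mol. For the 333 pairs counted in this class, which 229 reactions make up, a gap moves by 0.3 kcal/mol in the median where a barrier moves by 0.9 kcal/mol (sizes alone), and by 0.5 kcal/mol or less in eight pairs of ten; of the 231 pairs whose gap is called at M06-2X/def2-TZVP, the order is kept at ωB97M-V/def2-TZVP by 212, turned round by none and too close to call for 19; the count holds this pair too. Where a further pair of the class comes in, the gap at M06-2X/def2-TZVP stands for the gap at ωB97M-V/def2-TZVP, give or take 0.5 kcal/mol in eight cases of ten; a barrier by itself moves by 0.9 kcal/mol in the median, at least twice as far as a gap (0.3 kcal/mol); how true either level is lies outside these numbers. Here the gap moves by 0.2 kcal/mol and so lies within the 0.5 kcal/mol that eight of ten keep; the pentafluorophenyl member has the lower barrier at M06-2X/def2-TZVP and at ωB97M-V/def2-TZVP alike: the order holds.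

How often such an estimate holds was counted on some computed cases of the class; for further cases it may hold less often.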